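`N/[CH:5]=[N:1]/[CH:8]=[O:6].[H][H]>>N[CH2:5]/[N:1]=[CH:8]\[OH:6]`

Three bonds form or break as drawn: C5-Ha forms, O6-Hb forms, and Hb-Ha breaks. One partner is a chain in which an amino group sits on a carbon doubly bonded to nitrogen, and that nitrogen carries a formyl group. The other partner is dihydrogen. In the product one hydrogen sits on carbon, the other on oxygen. The reacting atoms form a ring of six atoms at the transition state.

For the two partners, at the reactant end of the path the two partners lie side by side in one complex.

The Wiberg bond orders (IAO basis, at B3LYP-D3(BJ)/def2-SVP) of the bonds that change, each at the reactant end of the path, at the transition state and at the product end: C5-Ha 0.00, 0.34, 0.93; O6-Hb 0.01, 0.39, 0.84; Hb-Ha 0.98, 0.46, 0.00; C8-O6 1.78, 1.40, 1.08; C8-N1 1.14, 1.51, 1.86; C5-N1 1.60, 1.28, 1.02.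

Hb-Ha is the bond of dihydrogen, and C5-Ha joins one of its atoms to the carbon that bears the amino group. In the calculation, of the bonds that form or break, Hb-Ha, which breaks, has come furthest at the transition state, 53% of its change in bond order, and C5-Ha, which forms, least, 36%.

In the mode that belongs to the single imaginary frequency of 1399i cm-1 at the transition state, O6-Hb has the largest share of the stretching of the three forming and breaking bonds: 40%.

The IAO charges on the named atoms, at B3LYP-D3(BJ)/def2-SVP, in e, again at the reactant end of the path, the transition state and the product end: Ha -0.04, -0.15, 0.10; Hb 0.02, 0.20, 0.35; O6 -0.45, -0.45, -0.46; C8 0.32, 0.27, 0.22; N1 -0.41, -0.39, -0.34; C5 0.19, 0.16, -0.01.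

Ha is the hydrogen that ends on carbon, next to the amino group. By the computed charges, of the three places it is at the transition state that Ha is most negative: by 0.11 e against the reactant end of the path, by 0.25 e against the product end.

Hb is the hydrogen that ends on the oxygen of the former formyl group. Along the same path, the largest shift toward positive charge among the named atoms on the way to the transition state is Hb's: 0.18 e.

The Wiberg orders of an atom's own changing bonds, summed at the reactant end of the path, then at the transition state, then at the product end: Ha (C5-Ha and Hb-Ha): 0.98, 0.80, 0.93, with its lowest value at the transition state; Hb (O6-Hb and Hb-Ha): 0.99, 0.85, 0.84, with a value at the transition state that is neither its lowest nor its highest by as much as 0.10.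

Lowest at the transition state, by 0.10 or more against both ends, in 95, neither lowest nor highest by that much in 5, highest in 0: that is how the sum of the orders of an atom's changing bonds stands in every 100 named atoms, in the steps computed for this set as this one was, that have two or more such bonds and are more negative at the transition state than at either end of the path; Ha is among the 95 with the lowest sum at the transition state.

For the addition of dihydrogen across the chain from C5 to O6 the calculation finds a barrier in electronic energy above the separated molecules at ωB97M-V/def2-TZVP//B3LYP-D3(BJ)/def2-SVP in the gas phase that comes to 31.8 kcal/mol.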